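Student: One saddle point, and I see several barriers quoted for it; which number is "the barrier" of this step?

Tutor: Begin with the ring of six reacting atoms, and read it off the reaction as drawn: `CO[c:1]1o[cH:7][cH:3][cH:8]1.C[C:9](C(=O)C(F)(F)F)=[CH2:2]>>CO[C@:1]12O[C@H:7]([CH:3]=[CH:8]1)[C@:9](C)(C(=O)C(F)(F)F)[CH2:2]2`. Going round, the ring runs C1, C8, C3, C7, C9, C2. As drawn, from left to right, this step is a Diels-Alder reaction.

In `CO[c:1]1[cH:8][cH:3][cH:7]o1`, C1 carries the methoxy group and is tied to C7 through the ring oxygen. In `[CH2:2]=[C:9](C)C(=O)C(F)(F)F`, C9 carries a methyl group and the trifluoroacetyl group, and C2 is the methylene end. Two bonds form, C1-C2 and C7-C9. C1-C8 and C3-C7 each drop to a single bond, C2-C9 drops to a single bond, and C8-C3 rises to a double bond. The product is `CO[C@@:1]12[CH:8]=[CH:3][C@@H:7](O1)[C@:9](C)(C(=O)C(F)(F)F)[CH2:2]2`, with the ring oxygen bridging C1 and C7. The optimised transition state has the endo shape, with the carbonyl of the trifluoroacetyl group s-cis to the C2-C9 double bond.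

The drawing carries no energy, so the questions stay open. How high does the saddle point stand above the two separated molecules? If the structures stay frozen and only the level of theory changes, what comes out each time? What does a continuum around the molecules do to the number? And where does the step end up?

A barrier means nothing until its convention is stated. What follows is electronic energy at ωB97M-V/def2-TZVP on geometries from B3LYP-D3(BJ)/def2-SVP in the gas phase, with each barrier counted from the separated molecules, wherever nothing else is named. On that footing, the calculation finds a 16.5 kcal/mol barrier above the separated molecules, in electronic energy at ωB97M-V/def2-TZVP//B3LYP-D3(BJ)/def2-SVP in the gas phase. That is one quotation of this saddle point among several, all of them correct.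

Now keep the geometry and exchange the level. Keeping the structures of the saddle point and of the minima on both sides as B3LYP-D3(BJ)/def2-SVP gave them, the barrier in electronic energy above the separated molecules in the gas phase is 10.7 kcal/mol at B3LYP-D3(BJ)/def2-SVP, 20.8 kcal/mol at B3LYP/6-31G(d), 15.8 kcal/mol at B3LYP-D3(BJ)/def2-TZVP, 8.0 kcal/mol at PBE0-D3(BJ)/def2-SVP and 16.5 kcal/mol at ωB97M-V/def2-TZVP. Each of these can be read against the level that produced the structures. Take the first exchange: from B3LYP-D3(BJ)/def2-SVP to B3LYP/6-31G(d)//B3LYP-D3(BJ)/def2-SVP the barrier, counted from the separated molecules, rises by 10.1 kcal/mol; both barriers are in electronic energy in the gas phase. Next, from B3LYP-D3(BJ)/def2-SVP to B3LYP-D3(BJ)/def2-TZVP//B3LYP-D3(BJ)/def2-SVP the barrier, counted from the separated molecules, rises by 5.1 kcal/mol; both barriers are in electronic energy in the gas phase. Then, from B3LYP-D3(BJ)/def2-SVP to PBE0-D3(BJ)/def2-SVP//B3LYP-D3(BJ)/def2-SVP the barrier, counted from the separated molecules, falls by 2.7 kcal/mol; both barriers are in electronic energy in the gas phase.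

Solvent comes last, as a continuum around the reacting molecules. Here, going from the gas phase to a conductor-like polarizable continuum model of acetonitrile at B3LYP-D3(BJ)/def2-SVP, in electronic energy, moves the barrier, counted from the separated molecules, by 0.4 kcal/mol: the two values count as about the same. Likewise, going from the gas phase to the SMD (solvation model based on density) continuum model of acetonitrile at B3LYP-D3(BJ)/def2-SVP, in electronic energy, moves the barrier, counted from the separated molecules, by 0.1 kcal/mol: the two values count as about the same. In the same way, going from the gas phase to a conductor-like polarizable continuum model of toluene at B3LYP-D3(BJ)/def2-SVP, in electronic energy, moves the barrier, counted from the separated molecules, by 0.2 kcal/mol: the two values count as about the same. And going from the gas phase to the SMD (solvation model based on density) continuum model of toluene at B3LYP-D3(BJ)/def2-SVP, in electronic energy, moves the barrier, counted from the separated molecules, by 0.4 kcal/mol: the two values count as about the same.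

Now to where the step leads. The step has a reaction energy of -2.8 kcal/mol between the minima at the two ends of the path, in electronic energy at B3LYP-D3(BJ)/def2-SVP in the gas phase. The step shows a reaction energy of -11.3 kcal/mol between the minima at the two ends of the path, in electronic energy at ωB97M-V/def2-TZVP//B3LYP-D3(BJ)/def2-SVP in the gas phase.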